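I look at the groups around the reacting atoms in this step: `N#Cc1cccc([C@H]2C[C@H:1]3[CH:2]=[CH:4][C@@H:8]2[C:5](=O)[O:3]3)c1>>O=[C:5]=[O:3].N#Cc1cccc([C@H]2C[CH:1]=[CH:2][CH:4]=[CH:8]2)c1`. C8 carries the carbonyl carbon C5. C1 carries the ring oxygen O3. C5 and O3 are joined to each other, and that ester group bridges the carbocycle from C8 to C1. The carbocycle has six atoms: C1, C2, C4, C8, a carbon that bears the aryl ring, and a methylene. The carbon with the aryl ring stands next to C8. The methylene stands next to C1. The aryl ring has a cyano group on it. C2 and C4 share a double bond. C2 is bonded to C1. C4 is bonded to C8.

As drawn, from left to right, this step is a retro-Diels-Alder loss of carbon dioxide from the bicyclic adduct of a 2-pyrone and an alkene.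

Now I read off the bond changes. C8-C5 breaks. C1-O3 breaks. The bridge leaves as `O=[C:5]=[O:3]`, and O3-C5 gains double-bond character. C8-C4 rises to a double bond. C2-C1 rises to a double bond. C4-C2 drops to a single bond. What stays behind is `N#Cc1cccc([C@@H]2C=CC=CC2)c1`, with the aryl ring and its cyano group still in place.

Now the energy. I have one saddle point, optimised at B3LYP-D3(BJ)/def2-SVP in gas phase, and the minima on both sides were found the same way. Every other level here is a single point on those geometries. Barriers are counted from the reactant at its lowest located minimum; unless something else is named they are given in electronic energy, in the gas phase, at B3LYP-D3(BJ)/def2-SVP. How high is the barrier? What does each other level do to it? And what becomes of the reaction energy?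

I take the shifts one at a time. I begin with the dispersion term, and I keep the basis set. At B3LYP-D3(BJ)/def2-SVP, in electronic energy, the D3(BJ) dispersion term moves the barrier, counted from the reactant at its lowest located minimum, by 0.3 kcal/mol, which counts as about the same. Next I change the basis set alone. Set against B3LYP-D3(BJ)/def2-SVP, B3LYP-D3(BJ)/6-31G(d)//B3LYP-D3(BJ)/def2-SVP moves the barrier, counted from the reactant at its lowest located minimum, by 0.7 kcal/mol, which counts as about the same, both in electronic energy in the gas phase. Then I change both functional and basis set. Set against B3LYP-D3(BJ)/def2-SVP, ωB97X-D/def2-TZVP//B3LYP-D3(BJ)/def2-SVP raises the barrier, counted from the reactant at its lowest located minimum, by 4.9 kcal/mol, both in electronic energy in the gas phase.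

Now the barriers themselves, in that order, with the geometry's own level in front. On the geometries optimised at B3LYP-D3(BJ)/def2-SVP, the saddle point's and those of the minima on both sides, the barrier in electronic energy above the reactant at its lowest located minimum in the gas phase comes to 31.6 kcal/mol at B3LYP-D3(BJ)/def2-SVP, 31.9 kcal/mol at B3LYP/def2-SVP, 30.9 kcal/mol at B3LYP-D3(BJ)/6-31G(d) and 36.5 kcal/mol at ωB97X-D/def2-TZVP.

Now the other end of the step, with the two products apart. I start with the level of the geometries, which gives a -3.9 kcal/mol reaction energy in electronic energy between the separate, relaxed molecules of the two sides at B3LYP-D3(BJ)/def2-SVP in the gas phase. Next comes a -9.6 kcal/mol reaction energy in electronic energy between the separate, relaxed molecules of the two sides at B3LYP/def2-SVP//B3LYP-D3(BJ)/def2-SVP in the gas phase. The third level gives a -2.2 kcal/mol reaction energy in electronic energy between the separate, relaxed molecules of the two sides at B3LYP-D3(BJ)/6-31G(d)//B3LYP-D3(BJ)/def2-SVP in the gas phase. The last of the four brings a -6.2 kcal/mol reaction energy in electronic energy between the separate, relaxed molecules of the two sides at ωB97X-D/def2-TZVP//B3LYP-D3(BJ)/def2-SVP in the gas phase.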